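Let us put the step on the board and read off the bonds that have to be made and broken: `CC(=O)c1cc[c:4]([C:5](=O)[N:9]=[N+:2]=[N-:3])cc1>>CC(=O)c1cc[c:4]([N:9]=[C:5]=O)cc1.[N:2]#[N:3]`. C4-C5 breaks, N9-N2 breaks, and C4-N9 forms. The ring carbon C4 starts out joined to the carbonyl carbon C5 and ends up joined to N9. N9 begins in a chain with N2 and N3, where N2 carries a formal plus charge and N3 a formal minus charge; N2 and N3 leave as a neutral molecule of nitrogen. C5 keeps its oxygen, C5-N9 rises to a double bond, and N2-N3 rises to a triple bond. The acetyl group on the ring stays as drawn on both sides of the arrow.

As drawn, from left to right, this step is a Curtius rearrangement.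

Now we have two ends and one saddle point between them, and our questions are plain. How high is that saddle point above the reactant? When we say "the barrier", which number do we mean? How far does that number move if the structures stay put and the energy is evaluated another way?

Before we write any height on the board, we agree on the convention: unless something else is named, an energy here is an electronic energy at ωB97M-V/def2-TZVP on geometries from B3LYP-D3(BJ)/def2-SVP in the gas phase, and a barrier is counted from the reactant at its lowest located minimum. For our saddle point, the calculation finds a barrier of 31.7 kcal/mol in electronic energy above the reactant at its lowest located minimum at ωB97M-V/def2-TZVP//B3LYP-D3(BJ)/def2-SVP in the gas phase.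

Now we hold the structures still and change the level alone. Keeping the structures of the saddle point and of the minima on both sides as B3LYP-D3(BJ)/def2-SVP gave them, the barrier in electronic energy above the reactant at its lowest located minimum in the gas phase is 40.9 kcal/mol at B3LYP-D3(BJ)/def2-SVP, 35.4 kcal/mol at B3LYP/6-31G(d), 34.1 kcal/mol at B3LYP-D3(BJ)/def2-TZVP, 45.8 kcal/mol at PBE0-D3(BJ)/def2-SVP and 31.7 kcal/mol at ωB97M-V/def2-TZVP. Let us take the shifts one at a time, each counted against the level that supplied the geometries. To begin, going from B3LYP-D3(BJ)/def2-SVP to B3LYP/6-31G(d)//B3LYP-D3(BJ)/def2-SVP, in electronic energy in the gas phase, lowers the barrier, counted from the reactant at its lowest located minimum, by 5.5 kcal/mol. Then, going from B3LYP-D3(BJ)/def2-SVP to B3LYP-D3(BJ)/def2-TZVP//B3LYP-D3(BJ)/def2-SVP, in electronic energy in the gas phase, lowers the barrier, counted from the reactant at its lowest located minimum, by 6.8 kcal/mol. And on the third line of the board, going from B3LYP-D3(BJ)/def2-SVP to PBE0-D3(BJ)/def2-SVP//B3LYP-D3(BJ)/def2-SVP, in electronic energy in the gas phase, raises the barrier, counted from the reactant at its lowest located minimum, by 4.9 kcal/mol.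

Where does the step lead from the saddle point? On the right of the arrow stand `CC(=O)c1ccc(N=C=O)cc1` and `N#N`. The step ends with a reaction energy of -47.6 kcal/mol in electronic energy between the minima at the two ends of the path at B3LYP-D3(BJ)/def2-SVP in the gas phase. The path closes with a reaction energy of -55.3 kcal/mol in electronic energy between the minima at the two ends of the path at ωB97M-V/def2-TZVP//B3LYP-D3(BJ)/def2-SVP in the gas phase.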